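`C/[N:2]=[C:6](\C(F)(F)F)[O:5][c:9]1ccc([N+](=O)[O-])cc1>>C[N:2]([C:6](C(F)(F)F)=[O:5])[c:9]1ccc([N+](=O)[O-])cc1`

`C/[N:2]=[C:6](\C(F)(F)F)[O:5][c:9]1ccc(C2CC2)cc1>>C[N:2]([C:6](C(F)(F)F)=[O:5])[c:9]1ccc(C2CC2)cc1`

Each of the two reactions drawn here, read from left to right, is a Chapman rearrangement.

The single change between the two structures is one group on the benzene ring: a nitro group in the nitro member, a cyclopropyl group in the cyclopropyl member. The nitro group is a nitrogen bearing two oxygens, with a formal plus charge on that nitrogen and a formal minus charge on one oxygen. The cyclopropyl group is a three-membered carbon ring, tied to the benzene ring through one of its carbons. The rest of the drawing is shared. Each reactant is an aryl imidate. C6 carries a trifluoromethyl group, holds O5 by a single bond and holds N2 by a double bond. N2 carries a methyl group, and O5 links C6 to the ring carbon C9.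

In both members C9-N2 forms and C9-O5 breaks. C6-N2 drops to a single bond, and O5-C6 rises to a double bond. The changed group stands on neither C9 nor a ring carbon next to it. Its place is the ring carbon straight across from C9, the para position, and none of its atoms is part of a bond that forms or breaks.

The products are tertiary amides. N2 now carries the methyl group, the ring through C9, and C6, which is double-bonded to O5 and still bears the trifluoromethyl group. The nitro member gives the para-nitrophenyl amide, the cyclopropyl member the para-cyclopropylphenyl amide.

Both kinds of energy are asked on one set of geometries, optimised at B3LYP-D3(BJ)/def2-SVP, with the harmonic frequencies from there; every barrier below is computed at B3LYP-D3(BJ)/def2-SVP in the gas phase; at 1.0 kcal/mol or less a gap counts as too close to call; both members' barriers are counted from the reactant at its lowest located minimum; the free energies are for 298.15 K, each molecule taken as an ideal gas at 1 atm.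

The nitro member comes to a barrier of 40.5 kcal/mol in electronic energy, the cyclopropyl member to one of 44.5 kcal/mol; the nitro member's is the lower by 4.0 kcal/mol.

In free energy the calculation gives 39.0 kcal/mol for the nitro member and 42.9 kcal/mol for the cyclopropyl member: the nitro member has the lower one, by 3.9 kcal/mol.

The nitro member's barrier moves by -1.5 kcal/mol from electronic energy to free energy, the cyclopropyl member's by -1.6 kcal/mol; the gap, the cyclopropyl member's barrier less the nitro member's, goes from +4.0 kcal/mol to +3.9 kcal/mol: a move of 0.1 kcal/mol.

Over 178 counted pairs, made of 132 reactions of this class, the sizes of the moves have these medians: 1.0 kcal/mol for a barrier, 0.5 kcal/mol for a gap; for eight of ten gaps the move is 0.9 kcal/mol or less; of the 99 pairs whose gap is called in electronic energy, the order is kept in free energy by 79, turned round by none and too close to call for 20; this pair is one of those counted.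

When a further pair of the class is taken up, the gap in electronic energy carries over to free energy as it is, within 0.9 kcal/mol in eight cases of ten; a single barrier is another matter: its median move, 1.0 kcal/mol, is at least twice the gap's, 0.5 kcal/mol; what is counted is how the change of the kind of energy carries through a pair, not the error of the harmonic treatment.

Worked on this pair: a move of 0.1 kcal/mol, within the 0.9 kcal/mol that eight of ten keep; the nitro member has the lower barrier in electronic energy and in free energy alike: the order holds.

How often such an estimate holds was counted on some computed cases of the class; for further cases it may hold less often.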